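Student: How high is the barrier for `C[C:5](=[O:10])[C:2](c1ccncc1)=[C:7]=[O:8].C[C:4](C(F)(F)F)=[O:9]>>C[C:5]1=[C:2](c2ccncc2)[C:7](=[O:8])[O:9][C@@:4](C)(C(F)(F)F)[O:10]1`, and how much does that number depend on the level of theory?

Tutor: Two bonds have to be made: O10-C4 forms and C7-O9 forms. Nothing in the drawing has to be broken outright. Look at where these atoms sit. O10 is the oxygen on C5 of the first molecule, and C5 also carries a methyl group. C2 carries the pyridine ring, and C7 is the ketene carbon bearing O8. In the second molecule, O9 is the oxygen on C4, which also carries a methyl group and the trifluoromethyl group. In the same step, C4-O9 drops to a single bond, O10-C5 drops to a single bond, C2-C7 drops to a single bond, and C5-C2 rises to a double bond. The product holds a six-membered ring of C5, C2, C7, O9, C4 and O10.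

As drawn, from left to right, this step is a [4+2] cycloaddition of an alpha-oxoketene with a carbonyl compound to a 1,3-dioxin-4-one.

Three questions are open. How high does the saddle point stand above the two separated molecules? How high does it stand above the complex they form? And what becomes of these figures at other levels?

The saddle point and the minima on both sides were optimised at B3LYP-D3(BJ)/def2-SVP, and every other level in this answer is a single point on those geometries. The level is B3LYP-D3(BJ)/def2-SVP in the gas phase and the energies are given in electronic energy, unless something else is named; a barrier is counted from the separated molecules. For the step as drawn, the calculation gives a 1.2 kcal/mol barrier in electronic energy above the separated molecules at B3LYP-D3(BJ)/def2-SVP in the gas phase. Beside it stands an 11.1 kcal/mol barrier in electronic energy above the complex of the two partners at B3LYP-D3(BJ)/def2-SVP in the gas phase. Counted from the complex of the two partners the barrier in electronic energy at B3LYP-D3(BJ)/def2-SVP in the gas phase is 9.9 kcal/mol higher than counted from the separated molecules. The depth of the complex is no sharp number here: in a double-zeta basis close partners borrow each other's basis functions, and that lowers both the complex and the transition state by a few kcal/mol against the separated molecules. The two ends of the step are linked by a reaction energy in electronic energy between the separate, relaxed molecules of the two sides at B3LYP-D3(BJ)/def2-SVP in the gas phase that comes to -33.8 kcal/mol.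

Now the other levels, one name at a time. The first single point brings an 8.7 kcal/mol barrier in electronic energy above the separated molecules at B3LYP/def2-SVP//B3LYP-D3(BJ)/def2-SVP in the gas phase. In electronic energy in the gas phase, the change from B3LYP-D3(BJ)/def2-SVP to B3LYP/def2-SVP//B3LYP-D3(BJ)/def2-SVP raises the barrier, counted from the separated molecules, by 7.4 kcal/mol. For the two ends of the step, the same single points yield a reaction energy in electronic energy between the separate, relaxed molecules of the two sides at B3LYP/def2-SVP//B3LYP-D3(BJ)/def2-SVP in the gas phase that comes to -26.3 kcal/mol.

The next single point brings a 1.0 kcal/mol barrier in electronic energy above the separated molecules at PBE0-D3(BJ)/def2-SVP//B3LYP-D3(BJ)/def2-SVP in the gas phase. In electronic energy in the gas phase, the change from B3LYP-D3(BJ)/def2-SVP to PBE0-D3(BJ)/def2-SVP//B3LYP-D3(BJ)/def2-SVP moves the barrier, counted from the separated molecules, by 0.3 kcal/mol, which counts as about the same. The two ends of the step are linked by a reaction energy in electronic energy between the separate, relaxed molecules of the two sides at PBE0-D3(BJ)/def2-SVP//B3LYP-D3(BJ)/def2-SVP in the gas phase that comes to -40.9 kcal/mol. The last figure is a 9.9 kcal/mol barrier in electronic energy above the complex of the two partners at PBE0-D3(BJ)/def2-SVP//B3LYP-D3(BJ)/def2-SVP in the gas phase.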